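`[F:4][C:9][F:3].COc1ccccc1C(C)(C)[C:5]#[CH:6]`

Look first at what sits on the reacting atoms of the alkyne. C6 is the terminal carbon and carries one hydrogen. C5 carries a quaternary carbon with two methyl groups, and the aryl ring hangs on that quaternary carbon. The partner is difluorocarbene, `[F:4][C:9][F:3]`, whose carbon is C9. What forms? C9-C5 and C9-C6 are the new bonds, and C6-C5 is drawn triple on the left and double on the right.

What has been changed? The two alkynes are `[CH:6]#[C:5]C(C)(C)c1ccccc1OC` and `C#CC(C)(C)c1ccc(Cl)cc1`. One ring has a methoxy group ortho to the quaternary carbon, the other a chlorine para to it. Each of these substituents stands on the ring, further off, beyond the quaternary carbon.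

What would you expect from these structures? An electrophilic carbene should respond to how rich the triple bond is in electrons. The forecaster reasoned that the saturated quaternary carbon would insulate the ring from C5. It reasoned that the substituent could act on the alkyne by induction alone. The forecaster judged that the methoxy-bearing ring would be the slightly better donor and that the chloro-bearing ring would be mildly withdrawing. The forecaster expected the two barriers to come out about the same, and it expected the 2-methoxyphenyl member to have the marginally lower one.

What follows is electronic energy at ωB97M-V/def2-TZVP on geometries from B3LYP-D3(BJ)/def2-SVP in the gas phase wherever nothing else is named, with each barrier counted from the separated molecules. The blind forecast that the two barriers would come out about the same does not hold: the barrier in electronic energy above the separated molecules at ωB97M-V/def2-TZVP//B3LYP-D3(BJ)/def2-SVP in the gas phase for the 2-methoxyphenyl member, 10.8 kcal/mol, is lower than that for the 4-chlorophenyl member, 12.2 kcal/mol. On the size of the gap, the blind forecast of 0.4 kcal/mol for the gap between the two barriers in electronic energy above the separated molecules at ωB97M-V/def2-TZVP//B3LYP-D3(BJ)/def2-SVP in the gas phase came out 1.0 kcal/mol too small. Between the two members, the barrier in electronic energy above the separated molecules at ωB97M-V/def2-TZVP//B3LYP-D3(BJ)/def2-SVP in the gas phase of the 4-chlorophenyl member lies 1.4 kcal/mol above that of the 2-methoxyphenyl member.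

Now you can open the two transition states, with the terms fixed first: by bond order is meant the Wiberg bond order in the IAO basis, by charge the IAO charge, at B3LYP-D3(BJ)/def2-SVP. Where on the path does each saddle point stand? The transition state is early in both members. Now take C9-C6 and C9-C5, the two bonds that form, and then the charges on the three carbons. The two members are about the same in the mean share of their change in bond order that the two forming bonds have made, the charge on C9, the charge on C6, the charge on C5 and the synchronicity, all at the transition state.

Where does the step end? The reaction energy in electronic energy between the separate, relaxed molecules of the two sides at ωB97M-V/def2-TZVP//B3LYP-D3(BJ)/def2-SVP in the gas phase for the 4-chlorophenyl member, -50.8 kcal/mol, is higher than that for the 2-methoxyphenyl member, -52.7 kcal/mol. And the two barriers at the level that supplied the geometries? The barrier in electronic energy above the separated molecules at B3LYP-D3(BJ)/def2-SVP in the gas phase for the 4-chlorophenyl member, 5.7 kcal/mol, is higher than that for the 2-methoxyphenyl member, 4.0 kcal/mol.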